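What happens, bond by bond, in `C[C:3]1=[C:2](c2ccc(F)cc2)[C@H:1]2CC[C@@H:5]1[C:9]2=[O:4]>>C[C:3]1=[CH:5]CC[CH:1]=[C:2]1c1ccc(F)cc1.[C-:9]#[O+:4]`?

Start with the drawing. C9 is a carbonyl carbon carrying O4, and it bridges C1 and C5. C1 is joined to C2, which carries the fluorophenyl group. C5 is joined to C3, which carries the methyl group. C2 and C3 share the double bond of the reactant. Two methylene groups link C1 and C5 on the other side, so C1, C2, C3, C5 and those two methylene carbons make up a six-membered ring.

As drawn, from left to right, this step is a cheletropic loss of carbon monoxide from a cyclic ketone to a diene.

Now compare the two sides of the arrow. Two bonds break, C1-C9 and C5-C9. C1-C2 rises to a double bond, and so does C3-C5. C2-C3 drops to a single bond. C9-O4 ends as the triple bond of carbon monoxide.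

That leaves some open questions. C1 stands next to the aryl-bearing carbon and C5 next to the methyl-bearing one, so do the two breaking bonds look alike at the saddle point? How far has each one gone, and where does that point lie on the path?

Take the lengths to begin with. The optimised reactant has C1-C9 at 1.54 Å at the reactant end of the path and C5-C9 at 1.54 Å. The saddle point has C1-C9 at 2.04 Å and C5-C9 at 2.16 Å at the transition state.

Next come the bond orders. The charges are IAO charges and the bond orders are of Wiberg's kind, in the IAO basis, at B3LYP-D3(BJ)/def2-SVP. The bond order of C1-C9 at the transition state, 0.43, is larger than that of C5-C9, 0.36. C1-C9 has covered 54% of the way to its product bond order at the transition state, and C5-C9 has covered 61% of the way to its product bond order. The two breaking bonds have made 57% of their change in bond order on average.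

What about the ring bonds at that point? Around the ring, the calculation has C1-C2 with a bond order of 1.33, C3-C5 with a bond order of 1.40 and C2-C3 with a bond order of 1.33. The departing carbonyl unit shows C9-O4 with a bond order of 2.21.

What happens to the charge on the departing carbon? The calculation has 0.40 e on C9 at the reactant end of the path, and then 0.18 e on C9 at the transition state.

As for the shape of the path, the path runs in one stage, and the saddle point is central.

How high is the pass? Unless something else is named, an energy here is an electronic energy at M06-2X/def2-TZVP on geometries from B3LYP-D3(BJ)/def2-SVP in the gas phase and a barrier is counted from the minimum at the reactant end of the path. For this ketone the calculation gives a barrier that comes to 36.7 kcal/mol above the minimum at the reactant end of the path, in electronic energy at M06-2X/def2-TZVP//B3LYP-D3(BJ)/def2-SVP in the gas phase.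

And where does the step end? The step closes with a reaction energy of 5.2 kcal/mol between the minima at the two ends of the path, in electronic energy at M06-2X/def2-TZVP//B3LYP-D3(BJ)/def2-SVP in the gas phase.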